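`C[N+:8](C)([CH2:5][C:4](Cl)=[CH2:7])[O-:3]>>C[N:8](C)[O:3][CH2:7][C:4](Cl)=[CH2:5]`

`CCC(=O)[C:4](=[CH2:7])[CH2:5][N+:8](C)(C)[O-:3]>>CCC(=O)[C:4]([CH2:7][O:3][N:8](C)C)=[CH2:5]`

As drawn, from left to right, either reaction is a [2,3]-Meisenheimer rearrangement of an allylic amine oxide.

Both reactions share one skeleton: N8 carries two methyl groups, the formally negative oxygen O3 and the methylene carbon C5, and C5 is joined to C4, which is double-bonded to the terminal methylene carbon C7. N8 bears the formal positive charge. In both reactions C7-O3 forms and C5-N8 breaks in the same step, while C4-C5 rises to a double bond and C7-C4 drops to a single bond. O3 stays bonded to N8. The two reactions differ in the group on C4: the chloro member carries a chlorine atom there, and the propanoyl member carries a propanoyl group attached through its carbonyl carbon. C4 is the central carbon of the allyl unit C5, C4, C7. As drawn, it neither gains nor loses a bond to another atom, and the two carbons that do, C5 and C7, are its direct neighbours. Each product is neutral: N8 keeps its two methyl groups and is single-bonded to O3, O3 is bonded to C7, and C5 is the terminal methylene carbon of the alkene. The chlorine atom or propanoyl group remains on C4.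

The energies at both levels rest on the geometries optimised at B3LYP-D3(BJ)/def2-SVP; every barrier below is an electronic energy in the gas phase; at 1.0 kcal/mol or less a gap counts as too close to call; for either member a barrier is the height above the reactant at its lowest located minimum.

For the chloro member the barrier at B3LYP-D3(BJ)/def2-SVP is 10.6 kcal/mol, for the propanoyl member it is 10.0 kcal/mol, a gap of 0.6 kcal/mol: too close to call.

At ωB97M-V/def2-TZVP the calculation gives 21.6 kcal/mol for the chloro member and 17.3 kcal/mol for the propanoyl member; the propanoyl member's is the lower by 4.3 kcal/mol.

With the change of level the chloro member's barrier moves by +11.0 kcal/mol and the propanoyl member's by +7.3 kcal/mol; taken as the propanoyl member's barrier less the chloro member's, the gap is -0.6 kcal/mol at B3LYP-D3(BJ)/def2-SVP and -4.3 kcal/mol at ωB97M-V/def2-TZVP, a move of 3.7 kcal/mol.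

For the 196 pairs counted in this class, which 103 reactions make up, barriers move by 10.5 kcal/mol in the median, gaps by 1.1 kcal/mol, each taken without its sign; in eight of ten pairs the gap moves by 2.6 kcal/mol at most; of the 110 pairs with a called gap at B3LYP-D3(BJ)/def2-SVP the order is the same at ωB97M-V/def2-TZVP for 96, the other way round for none and too close to call for 14; this pair is among those counted.

Where a further pair of the class comes in, the gap at ωB97M-V/def2-TZVP is estimated as the gap at B3LYP-D3(BJ)/def2-SVP, plus or minus 2.6 kcal/mol in eight cases of ten; the barriers themselves move at least twice as far: 10.5 kcal/mol in the median against 1.1 kcal/mol; none of these numbers says how accurate either level is.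

The gap of this pair moves by 3.7 kcal/mol, which lies beyond the 2.6 kcal/mol that covers eight cases of ten; and an order that cannot be called at B3LYP-D3(BJ)/def2-SVP is called at ωB97M-V/def2-TZVP: the lower barrier is the propanoyl member's.

How often such an estimate holds was counted on some computed cases of the class; for further cases it may hold less often.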